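`Cl[C:8]#[N+:6][O-:2].CCN(C)[C:3]#[N:1]`

Chlorine sits on C8 in `Cl[C:8]#[N+:6][O-:2]`, and C8 is triply bonded to N6, which carries O2; N6 bears the positive formal charge and O2 the negative one. In `CCN(C)[C:3]#[N:1]` the neighbour of C3 is an amine nitrogen bearing an ethyl and a methyl group, and C3 is triply bonded to N1. The drawn product, `CCN(C)[c:3]1[o:2][n:6][c:8](Cl)[n:1]1`, has a ring of five atoms, with chlorine still on C8 and the same amine nitrogen still on C3. Two bonds form, C8-N1 and O2-C3.

The step drawn here, read from left to right, is a 1,3-dipolar cycloaddition of a nitrile oxide to a nitrile.

How high is the saddle point of this step, and how many figures can stand for that one height? Does each kind of energy place it at the same spot? Barriers are counted from the separated molecules; unless something else is named they are given in electronic energy, in the gas phase, at ωB97M-V/def2-TZVP//B3LYP-D3(BJ)/def2-SVP. Starting from the bare electronic energies, the calculation arrives at a barrier in electronic energy above the separated molecules at ωB97M-V/def2-TZVP//B3LYP-D3(BJ)/def2-SVP in the gas phase that comes to 8.8 kcal/mol.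

What happens once zero-point energy enters? Going from electronic energy to electronic energy with zero-point energy at B3LYP-D3(BJ)/def2-SVP in the gas phase moves the barrier, counted from the separated molecules, by 0.8 kcal/mol, which counts as about the same. Placed beside the first figure, this kind of energy gives a barrier in electronic energy with zero-point energy above the separated molecules at ωB97M-V/def2-TZVP//B3LYP-D3(BJ)/def2-SVP in the gas phase that comes to 9.6 kcal/mol.

And enthalpy, the next kind? Going from electronic energy to enthalpy at B3LYP-D3(BJ)/def2-SVP in the gas phase moves the barrier, counted from the separated molecules, by 0.0 kcal/mol, which counts as about the same. The saddle point here carries a barrier in enthalpy above the separated molecules at ωB97M-V/def2-TZVP//B3LYP-D3(BJ)/def2-SVP in the gas phase that comes to 8.8 kcal/mol.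

Free energy comes next, first with a harmonic treatment of the modes and a reference pressure. Going from electronic energy to free energy (harmonic, 1 atm) at B3LYP-D3(BJ)/def2-SVP in the gas phase raises the barrier, counted from the separated molecules, by 13.4 kcal/mol. This kind of energy places the step at a barrier in free energy (harmonic, 1 atm) above the separated molecules at ωB97M-V/def2-TZVP//B3LYP-D3(BJ)/def2-SVP in the gas phase that comes to 22.2 kcal/mol.

How does the treatment of the low modes bear on that figure? Handled after Grimme, they give a barrier in free energy (low modes after Grimme, 1 atm) above the separated molecules at ωB97M-V/def2-TZVP//B3LYP-D3(BJ)/def2-SVP in the gas phase that comes to 21.8 kcal/mol.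

One choice remains, the standard state. A standard state for dissolved species is the reference concentration, a unit molarity, at which each species has its free energy counted. With that reference, the harmonic treatment gives a barrier in free energy (harmonic, 1 M) above the separated molecules at ωB97M-V/def2-TZVP//B3LYP-D3(BJ)/def2-SVP in the gas phase that comes to 20.3 kcal/mol. Going from electronic energy to free energy (low modes after Grimme, 1 M) at B3LYP-D3(BJ)/def2-SVP in the gas phase raises the barrier, counted from the separated molecules, by 11.1 kcal/mol. The low modes after Grimme, at the same reference, give a barrier in free energy (low modes after Grimme, 1 M) above the separated molecules at ωB97M-V/def2-TZVP//B3LYP-D3(BJ)/def2-SVP in the gas phase that comes to 19.9 kcal/mol.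

Where does the step lead? The path closes on a reaction energy in electronic energy between the minima at the two ends of the path at B3LYP-D3(BJ)/def2-SVP in the gas phase that comes to -66.5 kcal/mol. The step delivers a reaction energy in electronic energy between the minima at the two ends of the path at ωB97M-V/def2-TZVP//B3LYP-D3(BJ)/def2-SVP in the gas phase that comes to -73.3 kcal/mol.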